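Let us start with the groups on the atoms that react. In the diene `Br/[CH:8]=[CH:9]/[CH:1]=[CH2:6]`, bromine sits on C8 and C6 is a bare methylene end, with C9 and C1 between them. The chloroquinone offers two double bonds. Labelled for one of them, `O=C1C=CC(=O)[CH:10]=[C:7]1Cl`, it has chlorine on C7 and hydrogen on C10, with a carbonyl carbon next to each. Labelled for the other, `O=C1C=C(Cl)C(=O)[CH:5]=[CH:11]1`, it has hydrogen on both C5 and C11, again with a carbonyl carbon next to each.

The board forks here. On the chlorine-free double bond, C6-C5 and C8-C11 form on path 3 and path 4, and C6-C11 and C8-C5 form on path 1 and path 2. On the chlorinated double bond, C6-C7 and C8-C10 form on path 5 and path 6, and C6-C10 and C8-C7 form on path 7 and path 8. Each pair of new bonds comes in two shapes: endo on path 1, path 3, path 5 and path 7, exo on path 2, path 4, path 6 and path 8. The rest is common to all eight. The reacting atoms form a ring of six atoms at the transition state, C1-C9 rises to a double bond, C6-C1 drops to a single bond and C9-C8 drops to a single bond, and the reacting double bond of the quinone drops to a single bond as well.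

Three things stay open. Which double bond of the quinone reacts at the lowest barrier? Which end of that bond meets C6? And what does endo against exo do?

Two conventions go on the board before any number. What follows is electronic energy at ωB97M-V/def2-TZVP on geometries from B3LYP-D3(BJ)/def2-SVP in the gas phase wherever nothing else is named, with each barrier counted from the separated molecules. The bond orders are of Wiberg's kind, in the IAO basis, at B3LYP-D3(BJ)/def2-SVP.

We begin with C6 meeting C5 in the endo form. The optimised structure shows C6-C5 at 2.12 Å and C8-C11 at 2.33 Å at the transition state of path 3, and the calculation comes to a 13.8 kcal/mol barrier in electronic energy above the separated molecules at ωB97M-V/def2-TZVP//B3LYP-D3(BJ)/def2-SVP in the gas phase on path 3. Now the chlorinated bond, with C6 meeting C7 in the exo form. The saddle point has C6-C7 at 2.19 Å and C8-C10 at 2.27 Å at the transition state of path 6, alongside a 19.4 kcal/mol barrier in electronic energy above the separated molecules at ωB97M-V/def2-TZVP//B3LYP-D3(BJ)/def2-SVP in the gas phase on path 6. Staying on that bond, we swap ends and take C6 to C10 in the endo form. Here we find C6-C10 at 1.96 Å and C8-C7 at 2.67 Å at the transition state of path 7, and with it comes a 14.4 kcal/mol barrier in electronic energy above the separated molecules at ωB97M-V/def2-TZVP//B3LYP-D3(BJ)/def2-SVP in the gas phase on path 7. The exo form of that pairing has C6-C10 at 2.00 Å and C8-C7 at 2.58 Å at the transition state of path 8, and its height comes out as a 17.4 kcal/mol barrier in electronic energy above the separated molecules at ωB97M-V/def2-TZVP//B3LYP-D3(BJ)/def2-SVP in the gas phase on path 8. Back on the chlorine-free bond, C6 meets C11 in the endo form, with C6-C11 at 2.07 Å and C8-C5 at 2.39 Å at the transition state of path 1 and a 13.5 kcal/mol barrier in electronic energy above the separated molecules at ωB97M-V/def2-TZVP//B3LYP-D3(BJ)/def2-SVP in the gas phase on path 1. Its exo form shows C6-C11 at 2.12 Å and C8-C5 at 2.38 Å at the transition state of path 2 and a 17.1 kcal/mol barrier in electronic energy above the separated molecules at ωB97M-V/def2-TZVP//B3LYP-D3(BJ)/def2-SVP in the gas phase on path 2. The endo form of C6 meeting C7 remains, with C6-C7 at 2.20 Å and C8-C10 at 2.21 Å at the transition state of path 5 and a 16.3 kcal/mol barrier in electronic energy above the separated molecules at ωB97M-V/def2-TZVP//B3LYP-D3(BJ)/def2-SVP in the gas phase on path 5. Then the exo form of C6 meeting C5 has C6-C5 at 2.15 Å and C8-C11 at 2.34 Å at the transition state of path 4 and comes to a 17.3 kcal/mol barrier in electronic energy above the separated molecules at ωB97M-V/def2-TZVP//B3LYP-D3(BJ)/def2-SVP in the gas phase on path 4.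

How do the eight barriers stand against one another? The lowest barriers in electronic energy above the separated molecules at ωB97M-V/def2-TZVP//B3LYP-D3(BJ)/def2-SVP in the gas phase in the series are about the same: 13.5 kcal/mol on path 1, 13.8 kcal/mol on path 3 and 14.4 kcal/mol on path 7. The barrier in electronic energy above the separated molecules at ωB97M-V/def2-TZVP//B3LYP-D3(BJ)/def2-SVP in the gas phase of path 1 and that of path 3 lie 0.3 kcal/mol apart, which counts as about the same, and path 1 and path 3 lie too close to name a winner. The highest barrier in electronic energy above the separated molecules at ωB97M-V/def2-TZVP//B3LYP-D3(BJ)/def2-SVP in the gas phase in the series is 19.4 kcal/mol, on path 6, and the series spans a range of 5.9 kcal/mol between the lowest and the highest value of the barrier in electronic energy above the separated molecules at ωB97M-V/def2-TZVP//B3LYP-D3(BJ)/def2-SVP in the gas phase in the series.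

What does endo against exo do to one pair of new bonds? Take C6-C11 and C8-C5: going from path 1 to path 2 raises the barrier in electronic energy above the separated molecules at ωB97M-V/def2-TZVP//B3LYP-D3(BJ)/def2-SVP in the gas phase by 3.6 kcal/mol, from 13.5 kcal/mol to 17.1 kcal/mol. Take C6-C10 and C8-C7: the barrier in electronic energy above the separated molecules at ωB97M-V/def2-TZVP//B3LYP-D3(BJ)/def2-SVP in the gas phase on path 8, 17.4 kcal/mol, is higher than that on path 7, 14.4 kcal/mol.

How far have the new bonds come at these saddle points? The transition state is early in all eight paths. Look at C6-C10 in the endo form: at the transition state of path 7, C6-C10 is further along than C8-C7. In numbers, C6-C10 has made 50% of its change in bond order at the transition state of path 7, and C8-C7 has made 17% of its change in bond order. In the exo form, C6-C10 is further along than C8-C7 at the transition state of path 8. Where C6 meets C7 in the endo form, at the transition state of path 5, C6-C7 and C8-C10 are about equally far along. In the exo form of that pairing, C6-C7 and C8-C10 are about equally far along at the transition state of path 6. And on the chlorine-free bond, at the transition state of path 1, C6-C11 is further along than C8-C5.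

Now the reaction energies. In rising order of the reaction energy in electronic energy between the separate, relaxed molecules of the two sides at ωB97M-V/def2-TZVP//B3LYP-D3(BJ)/def2-SVP in the gas phase: path 4, -46.5 kcal/mol, and path 2, -46.3 kcal/mol, about the same; path 3, -44.7 kcal/mol, and path 1, -44.4 kcal/mol, and path 6, -44.4 kcal/mol, and path 5, -44.1 kcal/mol, and path 8, -44.0 kcal/mol, about the same; path 7, -42.7 kcal/mol. Does the reaction energy go along with the barrier here? Among the eight paths, in nine of the eleven pairs that differ in both, the lower barrier in electronic energy above the separated molecules at ωB97M-V/def2-TZVP//B3LYP-D3(BJ)/def2-SVP in the gas phase goes with the higher reaction energy between the separate, relaxed molecules of the two sides, in the other two with the lower; in nine further pairs the barrier differs though the reaction energy does not.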